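`C[C:5]1(C)[C:3](=O)[O:4][C@H:2]1C(F)(F)F`

Two methyl groups sit on C5. A trifluoromethyl group and one hydrogen sit on C2. C3 carries a carbonyl oxygen and is bonded to C5 on one side and to the ring oxygen O4 on the other, and O4 is bonded in turn to C2. The ring as drawn has four atoms.

The whole step, with the reacting atoms labelled, is `C[C:5]1(C)[C:3](=O)[O:4][C@H:2]1C(F)(F)F>>C[C:5](C)=[CH:2]C(F)(F)F.O=[C:3]=[O:4]`. As drawn, from left to right, this step is a loss of carbon dioxide from a beta-lactone ([2+2] cycloreversion to an alkene).

Which bonds must change? Reading the two sides of the drawing, C5-C3 breaks and C2-O4 breaks. C5-C2 rises to a double bond in the alkene `C[C:5](C)=[CH:2]C(F)(F)F`, and O4-C3 rises to a double bond in `O=[C:3]=[O:4]`. C5 and C2 stay bonded to each other and keep their substituents, while C3 leaves with both of its oxygens.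

What would one forecast from these structures alone? The forecaster reasoned that C2-O4 would be the weaker and the more polarized of the two ring bonds that break. It reasoned that the two methyl groups on C5 would stabilize positive charge building up there as the ring opens, which is probably mistaken, since polar cleavage of C2-O4 puts that charge on C2. The forecaster judged that the trifluoromethyl group would disfavor cationic character at C2. The forecaster assumed, probably wrongly, that the same group would be a good acceptor for negative charge on the departing oxygen side: the group stays on C2, across the breaking bond from O4. The forecaster concluded that C2-O4 would change before C5-C3 along the path. It thought that the transition state would be central. It expected a single stage, with one transition state and no intermediate.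

The height of the barrier was a separate matter. The forecaster argued that the four-membered ring and the two stable products should lower the barrier. It thought that the carbon-carbon bond to the carbonyl carbon should stay robust and that the trifluoromethyl group would raise the barrier somewhat. The forecaster guessed a barrier from the balance of those arguments.

The terms of the numbers need fixing next. Unless something else is named, an energy here is an electronic energy at B3LYP-D3(BJ)/def2-SVP in the gas phase, and a barrier is counted from the minimum at the reactant end of the path. Bond orders are Wiberg bond orders in the IAO basis.

Where do the atoms stand on the way up? The pair to look at is C5-C3 and C2-O4, the two ring bonds that break. At 6% of the stretch of the path in which the bonds change the electronic energy at B3LYP-D3(BJ)/def2-SVP in the gas phase is 14.4 kcal/mol above the minimum at the reactant end of the path, with C5-C3 at 1.55 Å (bond order 0.88), C2-O4 at 1.69 Å (0.82).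

How high is the top of the path? The climb comes out as a barrier of 44.1 kcal/mol in electronic energy above the minimum at the reactant end of the path at B3LYP-D3(BJ)/def2-SVP in the gas phase. Beside it stands a barrier of 49.1 kcal/mol in electronic energy above the minimum at the reactant end of the path at ωB97M-V/def2-TZVP//B3LYP-D3(BJ)/def2-SVP in the gas phase. On that height, the blind forecast of 42.0 kcal/mol for the barrier in electronic energy above the minimum at the reactant end of the path at B3LYP-D3(BJ)/def2-SVP in the gas phase was 2.1 kcal/mol too low.

Where on the stretch of bond change does the top lie? The transition state lies at 56% of the stretch of the path in which the bonds change. The blind forecast that the transition state would be central does not hold: judged by how far the bond changes have come, the transition state is late.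

Do the two ring bonds change together or one after the other? Each of them can be followed by itself. C2-O4 reaches half of its change at 44% of the stretch of the path in which the bonds change, and C5-C3 reaches half of its change at 57% of that stretch. At the transition state, C5-C3 is less advanced than C2-O4. The blind forecast that C2-O4 would change before C5-C3 along the path has the numbers leaning in its favor: they put C2-O4 ahead, though not by enough on every measure for a firm call.

Concerning the outline of the path, the forecast that the path would run in one stage holds: the path runs in one stage.

What is left of the two ring bonds further along? Their lengths and bond orders at the last point of the stretch are the thing to read. At 99% of the stretch of the path in which the bonds change the electronic energy at B3LYP-D3(BJ)/def2-SVP in the gas phase is 16.8 kcal/mol above the minimum at the reactant end of the path, with C5-C3 at 2.23 Å (bond order 0.08), C2-O4 at 2.27 Å (0.02). At 99% of that stretch the path is not yet at its end: the energy there lies 34.5 kcal/mol above the minimum at the product end of the path. The calculation finds a reaction energy in electronic energy between the minima at the two ends of the path at B3LYP-D3(BJ)/def2-SVP in the gas phase that comes to -17.7 kcal/mol.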